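Two bonds have to form in `CC1(C)CC(=O)[N-:9]/[N+:6]1=[CH:1]/C.[CH2:2]=[O:3]>>CC1(C)CC(=O)[N:9]2[N:6]1[C@H:1](C)[O:3][CH2:2]2`: C1-O3 and N9-C2. C1-N6 drops to a single bond, and O3-C2 drops to a single bond.

As drawn, from left to right, this step is a 1,3-dipolar cycloaddition of an azomethine imine to a carbonyl group.

What sits on the reacting atoms? Partner A is `C/[CH:1]=[N+:6]1/[N-:9]C(=O)CC1(C)C`, which bears C1, N6 and N9, and partner B is `[CH2:2]=[O:3]`, which bears C2 and O3. The drawn formal charges of partner A stand on N6, positive, and N9, negative. N9 is bonded to the carbonyl carbon of the ring, C1 carries a methyl group and a hydrogen, and the ring carbon beside N6 carries two methyl groups. In partner B, C2 carries two hydrogens. C1 pairs with O3 and N9 pairs with C2, so a second ring closes through N6.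

Does the path pass through an intermediate, or do the two new bonds arise in the same step? The path runs in one stage.

What does the saddle point look like? The optimised structure has 2.10 Å for C1-O3 and 1.87 Å for N9-C2 at the transition state. The new ring ends up with C1-O3 at 1.43 Å at the product end of the path and N9-C2 at 1.47 Å.

How far has each bond come in electronic terms? The charges are IAO charges and the bond orders are of Wiberg's kind, in the IAO basis, at B3LYP-D3(BJ)/def2-SVP. The bond order of C1-O3 at the transition state, 0.27, is smaller than that of N9-C2, 0.52. Measured against the product, C1-O3 has covered 27% of the way to its product bond order at the transition state, and N9-C2 has covered 49% of the way to its product bond order. The two bonds that begin as double bonds stand at the saddle point with a C1-N6 bond order of 1.46 and an O3-C2 bond order of 1.44.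

Where does this place the saddle point between the two ends? The two forming bonds have made 38% of their change in bond order on average, and the saddle point is early.

Which motion carries the system across? The saddle point has a single imaginary frequency of 354i cm-1, and of the stretching of the two forming bonds in the imaginary mode, N9-C2 makes up 59%.

Which way do electrons pass between the partners? On partner A, the charge runs from -0.36 e on N9 at the reactant end of the path to -0.26 e on N9 at the transition state. On partner B, the charge runs from -0.42 e on O3 at the reactant end of the path to -0.53 e on O3 at the transition state.

Energies come in now. What follows is free energy (low modes after Grimme, 1 M) at M06-2X/def2-TZVP on geometries from B3LYP-D3(BJ)/def2-SVP in the gas phase, with each barrier counted from the complex of the two partners, wherever nothing else is named. Which pairing of frontier orbitals has the narrower gap? The gap from the HOMO of partner B to the LUMO of partner A at B3LYP-D3(BJ)/def2-SVP, 6.0 eV, is larger than the gap from the HOMO of partner A to the LUMO of partner B at B3LYP-D3(BJ)/def2-SVP, 4.5 eV.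

What does it cost to bend each partner into shape? The calculation puts the bending of the first at 10.4 kcal/mol of electronic energy to distort partner A into its transition-state shape at B3LYP-D3(BJ)/def2-SVP in the gas phase. The second takes 11.4 kcal/mol of electronic energy to distort partner B into its transition-state shape at B3LYP-D3(BJ)/def2-SVP in the gas phase. Facing these costs stands an electronic interaction energy of -28.3 kcal/mol between the two distorted partners at the transition state at B3LYP-D3(BJ)/def2-SVP in the gas phase.

How high is the barrier? The computed climb is an 8.8 kcal/mol barrier at M06-2X/def2-TZVP//B3LYP-D3(BJ)/def2-SVP in the gas phase, in free energy (low modes after Grimme, 1 M), above the complex of the two partners.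

Where does the step end? The path closes with a reaction energy of -17.5 kcal/mol at M06-2X/def2-TZVP//B3LYP-D3(BJ)/def2-SVP in the gas phase, in free energy (low modes after Grimme, 1 M), between the minima at the two ends of the path.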